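The reaction `CS(=O)(=O)[C:10](C)=[CH2:6].C[C:3](=[O:2])[O:1][OH:7]>>CS(=O)(=O)[C@:10]1(C)[CH2:6][O:7]1.C[C:3]([OH:2])=[O:1]` requires three bonds to be made and two to be broken: C6-O7, C10-O7 and H7-O2 form, while O7-H7 and O7-O1 break. The step drawn here, read from left to right, is an epoxidation of an alkene by a peracid (the Prilezhaev reaction).

The alkene is a disubstituted one with both substituents on the same carbon. C10 bears a methyl group and a methylsulfonyl group, attached through sulfur, and that sulfur carries two oxo oxygens and a second methyl group. C6, at the other end of the double bond, is a terminal methylene carbon with two hydrogens and no other substituent. None of the bonds within the methylsulfonyl group is among those that change.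

The peracid is peracetic acid. Its C3 bears a methyl group, a double bond to O2 and a single bond to O1. O1 is joined to O7, and O7 carries H7, so the chain of heavy atoms runs from C3 through O1 to O7.

O7 is the atom that the alkene receives, and it bonds to both C6 and C10. C6-C10 drops to a single bond. H7 is taken up by O2, the former carbonyl oxygen. C3-O2 drops to a single bond, and O1-C3 rises to a double bond.

New in the alkene's product is a three-membered ring of C6, C10 and O7, an epoxide in which C10 still bears its methyl and methylsulfonyl groups. The other product is acetic acid, with the former H7 now on O2.

Electronic energies in the gas phase, barriers from the separated molecules; both levels on geometries from B3LYP-D3(BJ)/def2-SVP. This step's barrier reads 29.6 kcal/mol at M06-2X/def2-TZVP and 25.3 kcal/mol at ωB97M-V/def2-TZVP, a move by -4.3 kcal/mol. That move has a median of -3.9 kcal/mol in its class (149 steps computed alike) and runs from -4.4 kcal/mol to -3.1 kcal/mol in eight of ten: this step lies inside that span. A next step of this class computed alike: its barrier at M06-2X/def2-TZVP plus the class's median, give or take 0.8 kcal/mol, is what to expect at ωB97M-V/def2-TZVP: it held in eight of ten or more of these steps. This step's own sum, 25.7 kcal/mol, misses its barrier at ωB97M-V/def2-TZVP by 0.4 kcal/mol: within the allowance.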